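Let's walk through this step together, and start with what you can read from the structures: `Clc1cc[n:2]cc1.CC(C)[C:9](=[O:5])[O:3][OH:8]>>Clc1cc[n+:2]([O-:8])cc1.CC(C)[C:9]([OH:5])=[O:3]`. You have to make N2-O8 and H8-O5, and you have to break O8-H8 and O8-O3. Look at the two sides. On the left, O8 is bonded to O3 and to H8. On the right, O8 is bonded to N2 alone and carries a formal negative charge, N2 carries a formal positive charge, and the former H8 is bonded to O5. O3-C9 rises to a double bond, and C9-O5 drops to a single bond.

The step drawn here, read from left to right, is an oxidation of a pyridine at nitrogen to its N-oxide by a peracid.

How high is the saddle point between these two sides? And when you say "the barrier", which number do you mean? Let's fix a reference: unless something else is named, barriers are counted from the separated molecules and given in electronic energy, in the gas phase, at ωB97M-V/def2-TZVP//B3LYP-D3(BJ)/def2-SVP. Take the bare electronic energy to begin with: the calculation gives a barrier of 24.2 kcal/mol above the separated molecules, in electronic energy at ωB97M-V/def2-TZVP//B3LYP-D3(BJ)/def2-SVP in the gas phase.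

What happens when the zero point enters? You arrive at a barrier of 23.8 kcal/mol above the separated molecules, in electronic energy with zero-point energy at ωB97M-V/def2-TZVP//B3LYP-D3(BJ)/def2-SVP in the gas phase. Enthalpy is your next stop, with a barrier of 23.9 kcal/mol above the separated molecules, in enthalpy at ωB97M-V/def2-TZVP//B3LYP-D3(BJ)/def2-SVP in the gas phase. Turn to free energy and you find a barrier of 34.2 kcal/mol above the separated molecules, in free energy (harmonic, 1 atm) at ωB97M-V/def2-TZVP//B3LYP-D3(BJ)/def2-SVP in the gas phase. And the low modes? Their treatment brings you to a barrier of 36.1 kcal/mol above the separated molecules, in free energy (low modes after Grimme, 1 atm) at ωB97M-V/def2-TZVP//B3LYP-D3(BJ)/def2-SVP in the gas phase.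

What, then, is a standard state? For a free energy of dissolved molecules, it is the reference concentration at which each species is assigned its free energy. Go to the molar reference and you read a barrier of 32.3 kcal/mol above the separated molecules, in free energy (harmonic, 1 M) at ωB97M-V/def2-TZVP//B3LYP-D3(BJ)/def2-SVP in the gas phase. The Grimme treatment on that same reference gives a barrier of 34.3 kcal/mol above the separated molecules, in free energy (low modes after Grimme, 1 M) at ωB97M-V/def2-TZVP//B3LYP-D3(BJ)/def2-SVP in the gas phase.

Now keep the geometries and change the method: level after level on the same structures (the saddle point and the minima on both sides, from B3LYP-D3(BJ)/def2-SVP), the barrier in electronic energy above the separated molecules in the gas phase reads 13.6 kcal/mol at B3LYP-D3(BJ)/def2-SVP, 17.0 kcal/mol at PBE0-D3(BJ)/def2-SVP, 21.4 kcal/mol at ωB97X-D/6-311+G(d,p) and 24.2 kcal/mol at ωB97M-V/def2-TZVP. How far does each method move from the one that made the geometries? Take them in turn. Set against B3LYP-D3(BJ)/def2-SVP, PBE0-D3(BJ)/def2-SVP//B3LYP-D3(BJ)/def2-SVP raises the barrier, counted from the separated molecules, by 3.4 kcal/mol; both barriers are in electronic energy in the gas phase. Then, set against B3LYP-D3(BJ)/def2-SVP, ωB97X-D/6-311+G(d,p)//B3LYP-D3(BJ)/def2-SVP raises the barrier, counted from the separated molecules, by 7.8 kcal/mol; both barriers are in electronic energy in the gas phase.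

The medium comes last, and you can read the continuum models in pairs. At B3LYP-D3(BJ)/def2-SVP, in electronic energy, a conductor-like polarizable continuum model of acetonitrile in place of the gas phase lowers the barrier, counted from the separated molecules, by 5.4 kcal/mol, and at B3LYP-D3(BJ)/def2-SVP, in electronic energy, the SMD (solvation model based on density) continuum model of acetonitrile in place of the gas phase lowers the barrier, counted from the separated molecules, by 4.0 kcal/mol. The second pair runs the same way: at B3LYP-D3(BJ)/def2-SVP, in electronic energy, a conductor-like polarizable continuum model of toluene in place of the gas phase lowers the barrier, counted from the separated molecules, by 2.8 kcal/mol, and at B3LYP-D3(BJ)/def2-SVP, in electronic energy, the SMD (solvation model based on density) continuum model of toluene in place of the gas phase lowers the barrier, counted from the separated molecules, by 2.2 kcal/mol.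

Where does the step lead? The path ends with a reaction energy of -27.1 kcal/mol between the minima at the two ends of the path, in electronic energy at B3LYP-D3(BJ)/def2-SVP in the gas phase. The step has a reaction energy of -24.8 kcal/mol between the minima at the two ends of the path, in electronic energy at ωB97M-V/def2-TZVP//B3LYP-D3(BJ)/def2-SVP in the gas phase.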